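In `C[N:5]=[N+:9]=[N-:2].Fc1cc(F)cc([C:1]#[CH:8])c1>>C[n:5]1[n:9][n:2][cH:8][c:1]1-c1cc(F)cc(F)c1`, the reacting atom N5 carries a methyl group, the reacting atom C1 carries an aryl ring, the reacting atom C8 carries one hydrogen, and the reacting atom N2 carries no substituent. As drawn, from left to right, this step is a 1,3-dipolar cycloaddition of an azide to an alkyne. The azide `C[N:5]=[N+:9]=[N-:2]` is an open chain of three nitrogen atoms, with the formal positive charge on the central atom N9 and the formal negative charge on the terminal atom N2. The alkyne `[CH:8]#[C:1]c1cc(F)cc(F)c1` is terminal, with its triple bond between C1 and C8; the aryl ring on C1 is a benzene ring with two fluorine atoms, each meta to the ring carbon bonded to C1. Two bonds form: N5-C1 and N2-C8. The product `C[n:5]1[n:9][n:2][cH:8][c:1]1-c1cc(F)cc(F)c1` is a five-membered ring with the ring atoms N5, N9, N2, C8 and C1 in that order, and it carries no formal charge. In this ring the methyl group and the aryl ring stand on adjacent atoms. C1-C8, drawn triple in the alkyne, and N9-N2, drawn double in the azide, are both ring bonds in the product. A barrier is counted from the separated molecules; no structure was relaxed in a solvent model: each such model acts on the gas-phase geometries as they are; the barriers told here are electronic energies, all at B3LYP-D3(BJ)/def2-SVP. This step's barrier stands at 15.2 kcal/mol in a conductor-like polarizable continuum model of acetonitrile and at 14.2 kcal/mol in the SMD (solvation model based on density) continuum model of acetonitrile, a shift of -1.0 kcal/mol with the change of model. Looking at all 465 counted steps of this class, this change of model moves the barrier by -1.1 kcal/mol in the median; -1.3 kcal/mol to -0.8 kcal/mol covers eight of ten steps; this step belongs to those counted and lies within that span. If a further step of this class is in question, the barrier in the SMD model of acetonitrile is estimated as the one in the conductor-like model of acetonitrile less 1.1 kcal/mol; that estimate has a margin of 0.3 kcal/mol (so far does the span reach from its median); the margin is as wide as the shift scatters in the class and says nothing of a model's accuracy. Carried out on this step, the rule gives 15.2 kcal/mol less 1.1 kcal/mol, that is 14.1 kcal/mol, while the SMD model of acetonitrile gives 14.2 kcal/mol, and that leaves 0.1 kcal/mol, inside the margin; with nothing taken off the gap would be 1.0 kcal/mol.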